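`C(Oc1ccc(cc1)[N+]([O-])=O)([N:4]1[CH2:3][CH2:1][N:5](S(=O)(c2ccc(cc2)C2CCCCC2)=O)[CH2:6][CH2:2]1)=O`

Start with the ring atoms C3-C1-N5-C6-C2-N4, the chain that moves in this molecule: `C(Oc1ccc(cc1)[N+]([O-])=O)([N:4]1[CH2:3][CH2:1][N:5](S(=O)(c2ccc(cc2)C2CCCCC2)=O)[CH2:6][CH2:2]1)=O`. Follow those labels and you walk round the ring, and the bond N4-C3 completes the loop. The step is a piperazine ring moving out of its chair. Look at what the ring carries. N4 holds a carbonyl group whose oxygen leads to a benzene ring with a nitro group opposite, N5 holds a sulfonyl group whose benzene ring bears a cyclohexyl group opposite, and C1, C2, C3 and C6 carry only hydrogens. The neural network potential OrbMol v2 produced the geometries and energies. Before you see its figures, hear a forecast made from the drawing alone.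

The forecaster began from the bare ring carbons and reasoned that leaving the chair would cost mainly torsional strain along the ring bonds, plus whatever the nitrogens demanded. It took N4, with its carbamate, to be almost flat, its lone pair delocalised into the carbonyl, and judged that this flatness would not lower the barrier much, because strain between the carbonyl and the ring hydrogens on C2 and C3 changes as the ring puckers. It saw N5 as mildly pyramidal and easily inverted, able to adapt to the ring shape at little cost. It reasoned that the sulfonyl group would suffer in a flagpole position in a true boat, and that a twist form would avoid this. It treated the cyclohexyl and nitrophenyl ends as remote spectators. It then placed the barrier at the half-chair-like passage, where the C1-C3 or C2-C6 torsion is forced toward eclipsing, much as in a saturated carbon ring. It expected a twist-boat product that kept most of its staggering and lay well below the top of that barrier.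

What did the calculation find for the ring? The two minima are a chair and a boat-like form. Does the puckering change along the way? In the chair the total pucker of the ring is 0.56 Å, at the top 0.60 Å, in the boat-like form 0.71 Å. Now look at the nitrogens, each with its own group. In the chair the sum of the three bond angles at N5 is about 345°, at the top 345°, in the boat-like form about 350°. The angle sum at N4 is about 360° in the chair, 360° at the top and about 360° in the boat-like form. How much does the passage cost? Numbers mean gas-phase electronic energy, counted from the starting form. The ring makes a climb of 8.0 kcal/mol to the saddle point. The path began from a single starting conformer. The second minimum sits 4.6 kcal/mol above the first. That form sits behind a return barrier of 3.4 kcal/mol. The potential stands in for ωB97M-V with def2-TZVPD. And how did the forecast fare? The forecast of 10.5 kcal/mol for the barrier was 2.5 kcal/mol too high. On end minus start the forecaster named 5.0 kcal/mol, which is 0.4 kcal/mol too high. Keep the limits of this path in view. Other ways out of this chair, and the other chair, were not computed.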